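I start from the drawing, where start and end look alike: `c1(-c2ccc(cc2)F)c(-c2nc(N)ncc2)[n:9]([CH:7]2[CH2:5][C:10]([CH3:1])([CH3:12])[NH:8][C:3]([CH2:4]2)([CH3:6])[CH3:2])cn1`. I begin at the amino group on the pyrimidine ring. I follow that ring to its bond with an imidazole ring. The imidazole carbon next door carries a fluorophenyl ring. Beside the pyrimidine-bearing carbon sits N9, and N9 is bonded to C7. Here the aromatic rings end and the saturated ring begins. I trace it as C3-C4-C7-C5-C10-N8, with N8 bonded back to C3. No bond forms or breaks: this is a piperidine ring leaving its chair. I take stock of what hangs on that ring. Methyl groups C2 and C6 both sit on C3. Methyl groups C1 and C12 both sit on C10. Between those carbons, N8 holds H8, and C7 holds the whole aromatic part through N9. The origin of energies and coordinates is OrbMol v2, a neural network potential. The drawing gives me no depth, and I have questions. Which way does each group point at the start? What shape does the ring reach at the end? How much does the ring pucker along the way? What happens at N8? What does the climb cost?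

In the chair, C2 on C3 is axial, C6 on C3 is equatorial, N9 on C7 is equatorial, C1 on C10 is axial, C12 on C10 is equatorial and H8 on N8 is axial. The path starts from this chair, which need not be the lower one. The potential aims to copy ωB97M-V with def2-TZVPD. I turn to the path itself. The ring starts as a chair and finishes as a twist-boat. The total pucker of the ring moves from 0.52 Å through 0.58 Å at the top to 0.74 Å. The sum of the three bond angles at N8 goes from about 335° in the chair to 353° at the top and to about 340° in the twist-boat. Numbers mean gas-phase electronic energy, counted from the starting minimum. I read off a barrier of 7.0 kcal/mol. The path was followed from one initial conformer. I also note 2.7 kcal/mol for the reverse step. Counted from the start, the final form is 4.3 kcal/mol higher. Other ways out of this chair, and the other chair, were not computed.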